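Which bonds change across `C/[CH:5]=[CH:3]/[CH:9]=[CH:1]/C#N.N#C[C:6]#[C:7]C#N>>C[C@@H:5]1[CH:3]=[CH:9][C@H:1](C#N)[C:7](C#N)=[C:6]1C#N`, and where does this step stand in its class? A cyano group sits on C1 of the diene `C/[CH:5]=[CH:3]/[CH:9]=[CH:1]/C#N` and a methyl group on C5, the other end of its four-carbon stretch, while C6 and C7 of the alkyne `N#C[C:6]#[C:7]C#N` each carry one cyano group. As drawn, from left to right, this step is a Diels-Alder reaction with an alkyne as the dienophile. The diene is an open chain with its carbons in the order C5, C3, C9, C1, in which the double bonds C5-C3 and C9-C1 are both drawn trans and are joined through the single bond C3-C9. The alkyne is a chain of four carbons between two nitrogens, with the triple bond C6-C7 at its centre. The product `C[C@@H:5]1[CH:3]=[CH:9][C@H:1](C#N)[C:7](C#N)=[C:6]1C#N` is one molecule built on a ring of six carbons: C5, C3, C9, C1, C7, C6. Two bonds form, C5-C6 and C1-C7, and no bond is lost outright. C5-C3 drops to a single bond, and so does C9-C1. C3-C9 rises to a double bond. C6-C7 drops to a double bond. In the product, C5 bears its methyl group and one hydrogen, C1 bears its cyano group and one hydrogen, and both are stereocentres with configurations fixed in the drawing. The comparison is of electronic energies in the gas phase; reaction energies are differences between the separate, relaxed molecules of the two sides; both levels are run on one set of geometries, from B3LYP-D3(BJ)/def2-SVP. The reaction energy of this step is -53.4 kcal/mol at B3LYP-D3(BJ)/def2-SVP, -48.2 kcal/mol at B3LYP-D3(BJ)/def2-TZVP: a shift of +5.2 kcal/mol. Over 121 counted steps of this class, the same change of level shifts the reaction energy by +5.7 kcal/mol in the median, by +4.9 kcal/mol to +8.3 kcal/mol in eight of ten; this step is among those counted and lies inside that span. On a further step of the class, its reaction energy at B3LYP-D3(BJ)/def2-SVP plus 5.7 kcal/mol stands for the one at B3LYP-D3(BJ)/def2-TZVP, allowing 2.6 kcal/mol, as far as that span reaches from the median; the margin is on the shift between the two levels alone, not on how accurate either level is. On this step: -53.4 kcal/mol plus 5.7 kcal/mol gives -47.7 kcal/mol; at B3LYP-D3(BJ)/def2-TZVP the calculation gives -48.2 kcal/mol; the difference, 0.5 kcal/mol, is inside the margin. This step's reaction energy is better taken from ωB97M-V/def2-TZVP, which on the same geometries gives -60.0 kcal/mol.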